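Take the groups at the reacting atoms before anything else, and keep the drawing in front of you: `C/[N:1]=[N+:4](\C)[N-:3]C(=O)C(F)(F)F.CO[C:6](C)=[CH2:5]>>CO[C@@:6]1(C)[N:1](C)[N:4](C)[N:3](C(=O)C(F)(F)F)[CH2:5]1`. The step drawn here, read from left to right, is a 1,3-dipolar cycloaddition of an azimine to an alkene. On the left you have two molecules. The azimine is a chain of three nitrogens, N1, N4 and N3. N1 carries a methyl group and is joined to N4 by a double bond. N4, the middle nitrogen, carries a second methyl group and the formal positive charge. N3, at the other end, carries the formal negative charge and a trifluoroacetyl group, bound through its carbonyl carbon. And the partner? The alkene has a double bond between C6 and C5. C6 carries a methoxy group and a methyl group, while C5 is a methylene end with two hydrogens. On the right you have one molecule, `CO[C@:6]1(C)[CH2:5][N:3](C(=O)C(F)(F)F)[N:4](C)[N:1]1C`. Which bonds are new on this side? You find two: N1-C6 forms, and N3-C5 forms. What is gone? N1-N4 drops to a single bond, and C6-C5 drops to a single bond as well. The product bears neither formal charge. Now count the atoms of the new ring: C6, N1, N4, N3 and C5, five in all, with every ring bond drawn single. What does C6 carry now? It has four different neighbours, the methoxy oxygen, the methyl carbon, N1 and C5, and the drawing gives it a defined configuration. The energies are electronic, in the gas phase; the two levels differ in how the energy is computed, not in the structures: the geometries are those of B3LYP-D3(BJ)/def2-SVP; by reaction energy is meant the difference between the separate, relaxed molecules of the two sides. For this step the calculation gives a reaction energy of -41.0 kcal/mol at M06-2X/def2-TZVP and of -43.6 kcal/mol at ωB97M-V/def2-TZVP: the reaction energy shifts by -2.6 kcal/mol. Among the 232 steps counted for this class, the shift has a median of -2.1 kcal/mol, eight of ten from -2.6 kcal/mol to -1.2 kcal/mol; this step, one of those counted, lies at the lower end of that span. On a further step of the class, take 2.1 kcal/mol off the value at M06-2X/def2-TZVP, and the result estimates that step's reaction energy at ωB97M-V/def2-TZVP, with a margin of 0.9 kcal/mol, as far as that span reaches from the median; that margin is on the change of level alone. For this step the rule yields -41.0 kcal/mol less 2.1 kcal/mol, that is -43.1 kcal/mol; at ωB97M-V/def2-TZVP the calculation gives -43.6 kcal/mol; the difference, 0.5 kcal/mol, is inside the margin.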